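`COC(OC)[C@H:1]1[CH2:6][C:4](C(F)(F)F)=[N:8]1>>COC(OC)/[CH:1]=[N:8]/[C:4](C(F)(F)F)=[CH2:6]`

`CCC(=O)[C@H:1]1[CH2:6][C:4](C(F)(F)F)=[N:8]1>>CCC(=O)/[CH:1]=[N:8]/[C:4](C(F)(F)F)=[CH2:6]`

Each of the two reactions drawn here, read from left to right, is a four-electron ring opening of a 1-azetine.

Both reactions share the same four-membered ring, made up of C1, C6, C4 and N8. C1 is joined to C6 and to N8 by single bonds, C6 is joined to C4 by a single bond, and C4 is joined to N8 by a double bond. C6 is a methylene carbon, C4 carries a trifluoromethyl group, and C1 carries one hydrogen and the group that differs between the two members. In both reactions C6-C1 breaks, and this opens the ring. As drawn, C6-C4 rises to a double bond, N8-C1 rises to a double bond, and C4-N8 drops to a single bond. The dimethoxymethyl member has on C1 a carbon bearing two methoxy groups and one hydrogen. The propanoyl member has on C1 a carbonyl carbon bearing an ethyl group. In each member this group sits directly on a reacting atom, at one end of the bond that breaks. Each product is an open chain running C6, C4, N8, C1, with C6 as a methylene end.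

No lower barrier is named where the two lie within 1.0 kcal/mol; either member's barrier starts from the reactant at its lowest located minimum; every barrier below is an electronic energy in the gas phase; each structure is the one optimised at B3LYP-D3(BJ)/def2-SVP, whatever the level of its energy. At B3LYP/def2-SVP, the dimethoxymethyl member has a barrier of 35.7 kcal/mol and the propanoyl member one of 31.8 kcal/mol; the gap is 3.9 kcal/mol, and the lower barrier is the propanoyl member's. For the dimethoxymethyl member the barrier at B3LYP-D3(BJ)/def2-SVP is 35.4 kcal/mol, for the propanoyl member it is 31.7 kcal/mol: the propanoyl member has the lower barrier, by 3.7 kcal/mol. With the change of level the dimethoxymethyl member's barrier moves by -0.3 kcal/mol and the propanoyl member's by -0.1 kcal/mol; with its sign, as the propanoyl member's barrier less the dimethoxymethyl member's, the gap reads -3.9 kcal/mol and then -3.7 kcal/mol: a move of 0.2 kcal/mol. Taking the counted pairs of the class together, 399 pairs of 336 reactions, a single barrier moves by a median of 0.3 kcal/mol, the gap of a pair by a median of 0.2 kcal/mol, signs left aside; eight of ten gaps stay within 0.8 kcal/mol; where the gap is called at B3LYP/def2-SVP, in 266 pairs, the order holds at B3LYP-D3(BJ)/def2-SVP in 254, turns in none and is too close to call in 12; the count takes in this pair too. Turning to a further pair of the class, the gap at B3LYP/def2-SVP carries over to B3LYP-D3(BJ)/def2-SVP as it is, within 0.8 kcal/mol in eight cases of ten; the barriers themselves move somewhat further: 0.3 kcal/mol in the median against 0.2 kcal/mol, less than twice as far; these numbers leave aside how near either level comes to the truth. With 0.2 kcal/mol, the move of this pair's gap lies within the allowance of 0.8 kcal/mol; the order of the two holds, with the propanoyl member the lower at B3LYP/def2-SVP as at B3LYP-D3(BJ)/def2-SVP.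

How often such an estimate holds was counted on some computed cases of the class; for further cases it may hold less often.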